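I start with what the drawing gives me. The reactant is `c1cncnc1`, a six-membered ring with two nitrogens and four carbons. With labels it is `c1cn[cH:6][n:1]c1`. C6 is the ring carbon that sits between the two nitrogens. It carries H6. N1 is one of those two nitrogens, bonded directly to C6, and it carries no hydrogen. The other nitrogen stands on the opposite side of C6 and takes no label.

Now the product, `C1=C[NH:1][C-:6]=[N+]=C1`. The former H6 is on N1 there. C6 has no hydrogen and is drawn with a formal negative charge. The unlabelled nitrogen next to it is drawn with a formal positive charge. The ring keeps its six atoms.

So two bonds change. C6-H6 breaks. N1-H6 forms. The hydrogen moves from one atom to its direct neighbour, so the reacting atoms N1, C6 and H6 make a ring of three atoms at the transition state.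

I write down what is open. How high is the barrier for this shift? Where does the transition state lie on the way? Does the path run in one stage? Where does H6 stand between C6 and N1 at points along the way?

I need conventions now. For the energies, the level is B3LYP-D3(BJ)/def2-SVP in the gas phase and the energies are given in electronic energy, unless something else is named; a barrier is counted from the minimum at the reactant end of the path. For the bonds, by bond order is meant the Wiberg bond order in the IAO basis, by charge the IAO charge.

I take the shape of the path as my opening question. The calculation gives that the path has a single stage.

Now I walk along from the reactant end. I watch H6 and its two distances, one to the carbon it leaves, one to the nitrogen it goes to. In the calculation, 23% into the stretch of the path in which the bonds change, the electronic energy at B3LYP-D3(BJ)/def2-SVP in the gas phase stands at 78.4 kcal/mol above the minimum at the reactant end of the path; N1-H6 is 1.38 Å long (bond order 0.16), C6-H6 is 1.24 Å long (0.73).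

Next I ask for the top. The calculation finds that the transition state lies at 52% of the stretch of the path in which the bonds change. As for its character, judged by how far the bond changes have come, the transition state is central.

How high is that top? The calculation gives a 92.2 kcal/mol barrier in electronic energy above the minimum at the reactant end of the path at B3LYP-D3(BJ)/def2-SVP in the gas phase. On the same geometry, a second calculation gives a 92.2 kcal/mol barrier in electronic energy above the minimum at the reactant end of the path at ωB97M-V/def2-TZVP//B3LYP-D3(BJ)/def2-SVP in the gas phase.

I go on past the top toward the product end. What I look at now is the same pair of distances, with H6 close to its new partner, and the energy that remains there. In the calculation, 94% into the stretch of the path in which the bonds change, the electronic energy at B3LYP-D3(BJ)/def2-SVP in the gas phase stands at 72.3 kcal/mol above the minimum at the reactant end of the path; N1-H6 is 1.04 Å long (bond order 0.81), C6-H6 is 1.66 Å long (0.05).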